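`C[C:9]1=[C:5](c2ccc([N+](=O)[O-])cc2)[CH2:4]C[CH2:8]1`

This case concerns a five-membered carbon ring with one double bond in it. That double bond joins C9, which bears a methyl group, to C5, which bears a para-nitrophenyl group. Next to C5 stands C4, a ring carbon with two hydrogens, one of them named H4. Next to C9 stands C8, also a ring carbon with two hydrogens, one of them named H8. Neither C4 nor C8 carries any substituent beyond its hydrogens. The fifth ring atom is an unlabelled carbon with two hydrogens, and it links C4 to C8. With these labels, the step is drawn as `C[C:9]1=[C:5](c2ccc([N+](=O)[O-])cc2)[CH2:4]C[CH2:8]1>>C[C:9]1=[CH:8]C[CH:4]=[C:5]1c1ccc([N+](=O)[O-])cc1.[H][H]`. As drawn, from left to right, this step is a loss of dihydrogen from a five-membered ring (a 1,4-elimination across the ring).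

As drawn, H4-C4 and C8-H8 break and H4-H8 forms, and the two hydrogens leave as one molecule of dihydrogen. The ring keeps its five atoms. In the drawn product, C4-C5 rises to a double bond, C9-C8 rises to a double bond, and C5-C9 drops to a single bond. The methyl group remains on C9, the para-nitrophenyl group remains on C5, and the unlabelled carbon keeps its two hydrogens. The drawing settles the connectivity at both ends of the step. What lies between the two ends is a matter for the calculation.

In this discussion, what follows is electronic energy at B3LYP-D3(BJ)/def2-SVP in the gas phase, with each barrier counted from the minimum at the reactant end of the path, wherever nothing else is named. In the same way, bond orders are Wiberg bond orders in the IAO basis. The bonds to look at along the path are H4-H8, H4-C4 and C8-H8. The point at 8% of the stretch of the path in which the bonds change has an electronic energy at B3LYP-D3(BJ)/def2-SVP in the gas phase of 32.0 kcal/mol above the minimum at the reactant end of the path, with 1.50 Å for H4-H8 (bond order 0.06), 1.23 Å for H4-C4 (0.85), 1.24 Å for C8-H8 (0.83).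

Where does the transition state lie? The transition state comes at 41% of the stretch of the path in which the bonds change. How high is the climb to it? The calculation finds a barrier that comes to 61.1 kcal/mol above the minimum at the reactant end of the path, in electronic energy at B3LYP-D3(BJ)/def2-SVP in the gas phase. Beside it stands a barrier that comes to 64.7 kcal/mol above the minimum at the reactant end of the path, in electronic energy at ωB97M-V/def2-TZVP//B3LYP-D3(BJ)/def2-SVP in the gas phase.

How do the bonds stand at that saddle point? At the transition state the three forming and breaking bonds stand, on average, at 55% of their change in bond order; under 40% counts as early and over 60% as late, so it is central; the per cent of the stretch measures something else, the place on the way. Do C8-H8 and H4-C4 change together or one after the other? Along the path C8-H8 and H4-C4 change together. And how do those two bonds compare at the transition state? C8-H8 and H4-C4 are about equally far along at the transition state. The path has a single stage.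

Beyond the transition state, the atoms to watch are again H4 and H8, along with their bonds to C4 and C8. The point at 51% of the stretch of the path in which the bonds change has an electronic energy at B3LYP-D3(BJ)/def2-SVP in the gas phase of 59.8 kcal/mol above the minimum at the reactant end of the path, with 0.90 Å for H4-H8 (bond order 0.64), 1.67 Å for H4-C4 (0.27), 1.69 Å for C8-H8 (0.26). The path goes on beyond the point at 51% of that stretch: the energy there is still 27.3 kcal/mol above the minimum at the product end of the path. The step as a whole carries a 32.5 kcal/mol reaction energy between the minima at the two ends of the path, in electronic energy at B3LYP-D3(BJ)/def2-SVP in the gas phase.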